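`C=[C:6](O)[O:1][CH:9]=[CH2:4]`

Start with the ring of four reacting atoms at the saddle point, C6, O1, C9 and C4, and with the reaction as drawn: `C=[C:6](O)[O:1][CH:9]=[CH2:4]>>C=[C:6](O)[CH2:4][CH:9]=[O:1]`. What changes in this step is this: a carbon-carbon bond forms, a carbon-oxygen bond breaks, a carbon-oxygen single bond becomes a double bond and a carbon-carbon double bond becomes a single bond; the class of this step holds steps that start from one molecule, taken from a public data set and computed anew, that share one pattern of such changes with it. The class takes in which changing bonds share an atom and leaves out all else in a structure; in size the members go up to 10 non-hydrogen atoms. What do you have on the left? An open-chain ether: O1 joins two alkene carbons, C9 and C6. C9 carries one hydrogen and a double bond to C4, and C4 is a methylene end with two hydrogens. C6 carries a hydroxyl group and a double bond to an unlabelled methylene carbon. Which bonds change? Look at C6: the new bond C6-C4 forms and C6-O1 breaks. Now look at C9: C9-O1 rises to a double bond, and C9-C4 drops to a single bond. What is new on the right? An aldehyde group: C9 now bears its hydrogen, a double bond to O1 and a single bond to C4, and O1 is bonded to C9 alone. C4 is now a methylene link between C9 and C6, and C6 bears C4 where O1 stood. The two barriers told here count from the minimum at the reactant end of the path; in this class one molecule passes through the saddle point; all at B3LYP-D3(BJ)/def2-SVP in the gas phase, the geometries and harmonic frequencies too. To the electronic barrier is added the change in zero-point energy, the energy that a molecule's vibrations keep even at absolute zero. A correction of -2.7 kcal/mol leads from this step's barrier of 72.0 kcal/mol in electronic energy to 69.3 kcal/mol with zero-point energy. 79 steps counted for the class: a median correction of -2.3 kcal/mol, four in five between -3.1 kcal/mol and -1.4 kcal/mol; this step's correction lies inside that range. On a further step of the class take 2.3 kcal/mol off the electronic barrier and keep a margin of 0.9 kcal/mol: that held in at least four of five counted steps. Here: 69.7 kcal/mol with the median correction, 69.3 kcal/mol by the calculation: 0.4 kcal/mol apart, inside the margin.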